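When these two molecules meet, `C/[CH:8]=[CH:7]/[CH:2]=[CH:9]/Cl.c1cc(C[CH:5]=[O:3])co1>>C[C@H:8]1[CH:7]=[CH:2][C@@H:9](Cl)[O:3][C@H:5]1Cc1ccoc1`, how high is the barrier and what does the transition state look like?

The forecaster's first thought on seeing these structures was that the carbonyl of a plain aldehyde would be a poor partner unless something activated it. The step drawn here, read from left to right, is a hetero-Diels-Alder reaction of a diene with a heterodienophile. Partner A is `C/[CH:8]=[CH:7]/[CH:2]=[CH:9]/Cl`, which bears C2, C7, C8 and C9, and partner B is `[O:3]=[CH:5]Cc1ccoc1`, which bears O3 and C5.

Read the drawing with me before we go on. In partner A the chain runs from the methyl group through C8, C7, C2 and C9 to the chlorine, with double bonds at C8-C7 and C2-C9. In partner B the aldehyde group, made of C5 and O3, hangs on a methylene that leads to the furan ring. Two bonds form, C8-C5 and C9-O3, and a six-membered ring closes that holds O3. In that ring C7-C2 rises to a double bond, while C8-C7 drops to a single bond and C2-C9 drops to a single bond. C5-O3 drops to a single bond as well. In the product C8 keeps the methyl group, C9 keeps the chlorine, and C5 keeps the methylene with the furan ring.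

The forecaster reasoned that the chlorine on C9 would do hardly anything to enrich the diene. It thought that the methyl group on C8 would donate only a little. The forecaster concluded that the addition would be thermally demanding. The forecaster argued that C8-C5 would be the shorter forming bond at the transition state because the electrophilic carbonyl carbon should pair with the more nucleophilic end of the diene. It reasoned that C9-O3 would be noticeably longer since oxygen should be the less reactive end. The forecaster judged that so demanding an addition would have a central transition state roughly midway between reactants and product.

Now for the calculation, and the patient way is to take one question at a time. What follows is electronic energy with zero-point energy at ωB97M-V/def2-TZVP on geometries from B3LYP-D3(BJ)/def2-SVP in the gas phase, with each barrier counted from the separated molecules, wherever nothing else is named.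

Take the height of the climb. One figure for it is a barrier of 18.1 kcal/mol in electronic energy above the separated molecules at B3LYP-D3(BJ)/def2-SVP in the gas phase. The figure to carry away is a barrier of 25.8 kcal/mol in electronic energy with zero-point energy above the separated molecules at ωB97M-V/def2-TZVP//B3LYP-D3(BJ)/def2-SVP in the gas phase. The blind forecast of 30.0 kcal/mol for the barrier in electronic energy with zero-point energy above the separated molecules at ωB97M-V/def2-TZVP//B3LYP-D3(BJ)/def2-SVP in the gas phase lies 4.2 kcal/mol over the calculated value. Beyond the saddle point the path runs on to the product, and for the whole step the calculation has a reaction energy of -20.6 kcal/mol in electronic energy with zero-point energy between the separate, relaxed molecules of the two sides at ωB97M-V/def2-TZVP//B3LYP-D3(BJ)/def2-SVP in the gas phase.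

What goes on during the climb? Both partners have to change shape before they can bond, and that cost can be counted for each of them. The electronic distortion energy of partner A at B3LYP-D3(BJ)/def2-SVP in the gas phase, 28.1 kcal/mol, is larger than that of partner B, 18.6 kcal/mol. Opposite this cost stands an electronic interaction energy of -28.5 kcal/mol between the two distorted partners at the transition state at B3LYP-D3(BJ)/def2-SVP in the gas phase.

Next, the frontier orbitals of the two separate molecules. Partner A has the HOMO of partner A at -6.2 eV at B3LYP-D3(BJ)/def2-SVP and the LUMO of partner A at -1.0 eV at B3LYP-D3(BJ)/def2-SVP. Partner B has the HOMO of partner B at -6.3 eV at B3LYP-D3(BJ)/def2-SVP and the LUMO of partner B at -0.9 eV at B3LYP-D3(BJ)/def2-SVP. Pairing them across the two molecules, the gap from the HOMO of partner A to the LUMO of partner B at B3LYP-D3(BJ)/def2-SVP, 5.3 eV, and the gap from the HOMO of partner B to the LUMO of partner A at B3LYP-D3(BJ)/def2-SVP, 5.3 eV, are about the same.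

Now the two new contacts, one at a time. The saddle point has C8-C5 at 1.96 Å at the transition state. The forecast of 2.02 Å for C8-C5 is 0.06 Å longer than the calculated value and counts as a hit. For the carbon-oxygen contact the optimised structure has C9-O3 at 2.06 Å. The forecast of 2.40 Å for C9-O3 is 0.34 Å longer than the calculated value. As a yardstick, the finished bonds come in with C8-C5 at 1.54 Å at the product end of the path and C9-O3 at 1.37 Å.

For the last question we need a second yardstick. The bond orders are of Wiberg's kind, in the IAO basis and the charges are IAO charges, at B3LYP-D3(BJ)/def2-SVP. The saddle point shows the new bonds with a bond order of 0.52 for C8-C5 at the transition state and a bond order of 0.33 for C9-O3. The four-carbon chain of partner A shows a bond order of 1.44 for C7-C2, a bond order of 1.34 for C8-C7 and a bond order of 1.43 for C2-C9. The carbonyl of partner B has a bond order of 1.40 for C5-O3.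

Put as a share of the whole change, C8-C5 stands at 53% of its change in bond order, and C9-O3 stands at 31% of its change in bond order. Of this pair, C8-C5 is further along than C9-O3 at the transition state. The two forming bonds have made 42% of their change in bond order on average at the transition state. Trace the path from end to end and along the path the bonds change in one stage. Now the place of the saddle point on that path. The blind forecast that the transition state would be central holds: this is a central transition state.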